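`[NH2:8][NH2:1].[H]/[N:4]=[N:5]/N`

Six atoms make up the ring in which everything happens here: N1, H1, N5, N4, H8 and N8. The two nitrogens of `[NH2:8][NH2:1]` are N1 and N8, and each of them carries one of the hydrogens that moves, H1 on N1 and H8 on N8. The partner is `[H]/[N:4]=[N:5]/N`, whose double bond lies between N4 and N5; N5 also bears the amino group, while N4 carries a hydrogen of its own. Written out with labels, the reaction is `[NH2:8][NH2:1].[H]/[N:4]=[N:5]/N>>N[NH:5][NH2:4].[H]/[N:8]=[N:1]/[H]`.

Reading the drawn structures, four bonds to hydrogen are at stake. N5-H1 forms and N4-H8 forms, while H1-N1 breaks and H8-N8 breaks. The bond N1-N8 rises to a double bond, which gives `[H]/N=N/[H]`, and N5-N4 drops to a single bond, which gives `NNN`. It is a transfer of two hydrogens from one pair of nitrogens to another.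

What remains open? How high is the barrier? Where on the path does the transition state lie? Do the two hydrogens cross at the same pace, or is one of them further over than the other at the top?

Two conventions are needed for the answers. For the words used, by bond order is meant the Wiberg bond order in the IAO basis, by charge the IAO charge. For the energies, what follows is electronic energy at B3LYP-D3(BJ)/def2-SVP in the gas phase wherever nothing else is named, with each barrier counted from the complex of the two partners.

The top of the path comes out as a barrier in electronic energy above the complex of the two partners at B3LYP-D3(BJ)/def2-SVP in the gas phase that comes to 44.2 kcal/mol. Beside it, on the same geometry, stands a barrier in electronic energy above the complex of the two partners at ωB97M-V/def2-TZVP//B3LYP-D3(BJ)/def2-SVP in the gas phase that comes to 53.7 kcal/mol.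

As for the place of that top, the transition state comes at 45% of the stretch of the path in which the bonds change. By another yardstick, judged by how far the bond changes have come, the transition state is central.

Now the two hydrogens at the saddle point. On the side of the new bonds, at the transition state, N5-H1 is less advanced than N4-H8. On the side of the old ones, H8-N8 is further along than H1-N1 at the transition state. As for the overall course, the path has a single stage.

The place to look next is just past the top, and the thing to watch there is H1, which sits between N1 and N5. In the calculation, 51% into the stretch of the path in which the bonds change, the electronic energy at B3LYP-D3(BJ)/def2-SVP in the gas phase stands at 41.5 kcal/mol above the complex of the two partners; N5-H1 is 1.11 Å long (bond order 0.67), N4-H8 is 1.07 Å long (0.76), H1-N1 is 1.45 Å long (0.25), H8-N8 is 1.67 Å long (0.16).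

What is left is the product end of the stretch. The questions there are how long the distances from H1 to N1 and from H8 to N8 have become, and where the energy stands once both hydrogens sit on their new nitrogens. At that end, 99% into that stretch the energy stands at 33.1 kcal/mol; N5-H1 is 1.04 Å long (bond order 0.86), N4-H8 is 1.03 Å long (0.88), H1-N1 is 2.00 Å long (0.05), H8-N8 is 2.15 Å long (0.04).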